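`[NH:7]=[CH2:1].C/C(N)=[N:5]\[C:9]#N`

What does this step do to its atoms, and how high is its barrier?

Let us go slowly, and start with the bonds to look at: C1-N5, N7-C9, N5-C9 and C1-N7, in the reaction `[NH:7]=[CH2:1].C/C(N)=[N:5]\[C:9]#N>>C/C(N)=[N:5]/[CH2:1][NH:7][C:9]#N`. What changes in this step is this: two carbon-nitrogen bonds form, a carbon-nitrogen bond breaks and a carbon-nitrogen double bond becomes a single bond; the class of this step holds steps that start from two molecules, taken from a public data set and computed anew, that share one pattern of such changes with it. In the steps of one class the same bonds change and the same ones share an atom; the members have at most 10 non-hydrogen atoms.

Take the two partners in turn. One is methanimine: C1 is a methylene end carrying two hydrogens, and N7, joined to it by a double bond, carries one hydrogen. The other is an amidine: one carbon bears a methyl group and an amino group and is double-bonded to N5, and N5 bears the cyano group through C9. C9 is triple-bonded to its own nitrogen.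

Now read the changes atom by atom. C1 of the imine attaches to N5, and the new bond C1-N5 forms. N7 of the imine attaches to C9, and the new bond N7-C9 forms. N5-C9 breaks, which takes the cyano group off N5. C1-N7 drops to a single bond. At the saddle point the reacting atoms C1, N5, C9 and N7 form a ring of four atoms. In the product the cyano group stands on N7, and C1 is a methylene link between N5 and N7.

B3LYP-D3(BJ)/def2-SVP, gas phase, for energies, geometries and harmonic frequencies alike; in this class two molecules meet at the saddle point, and both barriers count from the separated molecules. At absolute zero the vibrations still hold energy, the zero-point energy; its change up to the saddle point corrects the electronic barrier. This step's barrier: 45.2 kcal/mol in electronic energy, 46.6 kcal/mol with zero-point energy; the correction is +1.4 kcal/mol. In the 102 steps counted for this class the median correction is +1.2 kcal/mol, four in five from +0.1 kcal/mol to +1.9 kcal/mol; this step's correction lies inside that range. On a further step of the class add 1.2 kcal/mol to the electronic barrier and keep a margin of 1.1 kcal/mol: that held in at least four of five counted steps. This step's own sum, 46.4 kcal/mol, misses the computed 46.6 kcal/mol by 0.2 kcal/mol: inside the margin.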